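`CC(=O)[CH:6]=[N+:4]=[N-:2].CC(=O)[C:9](C)=[CH2:1]`

Two bonds have to be made, and no atom is lost: C6-C9 forms between the diazo carbon and the substituted carbon of the carbon-carbon double bond, and N2-C1 forms between the terminal nitrogen and the methylene end of that double bond. In the same step C6-N4 drops to a single bond and C9-C1 drops to a single bond. No bond breaks outright. The whole change is drawn as `CC(=O)[CH:6]=[N+:4]=[N-:2].CC(=O)[C:9](C)=[CH2:1]>>CC(=O)[C@@H:6]1[N:4]=[N:2][CH2:1][C@@:9]1(C)C(C)=O`. The first reactant, `CC(=O)[CH:6]=[N+:4]=[N-:2]`, is diazoacetone. Its reacting chain runs from C6 through N4 to N2: C6 carries one hydrogen and an acetyl group, N4 bears a formal positive charge, and N2 bears a formal negative charge. The second reactant, `CC(=O)[C:9](C)=[CH2:1]`, is methyl isopropenyl ketone. Its C1 is a methylene carbon with two hydrogens, and C9, at the other end of the double bond, carries a methyl group and an acetyl group. The product, `CC(=O)[C@@H:6]1[N:4]=[N:2][CH2:1][C@@:9]1(C)C(C)=O`, is a pyrazoline: a five-membered ring of C6, N4, N2, C1 and C9, joined in that order, with no formal charges. N4 and N2 are drawn with a double bond between them in the ring, as they are in diazoacetone. The acetyl group of diazoacetone stays on C6, which keeps its hydrogen and stands between N4 and C9. C9 keeps its methyl and acetyl groups and is a quaternary ring carbon bonded to C6 and C1. C1 is a ring methylene between N2 and C9. The two acetyl groups lie outside the ring on neighbouring ring atoms, and both C6 and C9 are stereocentres, each drawn with a defined configuration. For this reaction's class there is a card, counted over 55 reactions that we computed ourselves; as drawn, each is a 1,3-dipolar cycloaddition of a diazo compound to an alkene, and each has a path that joins its two ends; all of them are computed here along the path that bonds the substituted carbon of the alkene to the carbon end of the dipole, pair a diazo compound with a 1,1-disubstituted alkene, and vary in the group on the diazo carbon and in the second group on the carbon that bears a methyl group. At ωB97M-V/def2-TZVP//B3LYP-D3(BJ)/def2-SVP in the gas phase, all energies are electronic; a barrier counts from the separated molecules. The card's median barrier is 18.8 kcal/mol, and eight of ten of its barriers lie between 13.5 kcal/mol and 24.3 kcal/mol. As an estimate for a member left out, the median of the others has a mean absolute error of 3.3 kcal/mol; for 47% of the members it lies within two kcal/mol. This reaction's own estimate, made without it, is 19.0 kcal/mol. Calculated, the barrier is 17.7 kcal/mol. That lies inside the span of the card's middle eight tenths. The estimate missed by 1.3 kcal/mol, too high; that is smaller than the card's mean error of 3.3 kcal/mol. At the saddle point, for C6-C9 the card's middle eight tenths run from 2.23 Å to 2.31 Å, the card's estimate is 2.27 Å, the calculated length 2.32 Å; for N2-C1 the card's middle eight tenths run from 2.04 Å to 2.27 Å, the card's estimate is 2.13 Å, the calculated length 2.02 Å. As judged by how far its bonds have changed, the saddle point is early.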